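`CC(=O)[N-:2]/[N+:7](C)=[N:8]/C.N#C[C:5]#[C:9]C#N`

Let's begin with the chain of three nitrogens in the left-hand partner. At one end you have N2, which carries an acetyl group and the formal negative charge. In the middle you have N7, with a methyl group and the formal positive charge. At the other end you have N8, also with a methyl group, joined to N7 by a double bond. The two formal charges sit on neighbouring atoms, N2 and N7. Now the right-hand partner, which has no formal charge at all: C5 and C9 are the two carbons of a triple bond, and each of them carries a cyano group. Here is the reaction as drawn: `CC(=O)[N-:2]/[N+:7](C)=[N:8]/C.N#C[C:5]#[C:9]C#N>>CC(=O)[N:2]1[N:7](C)[N:8](C)[C:5](C#N)=[C:9]1C#N`. The step drawn here, read from left to right, is a 1,3-dipolar cycloaddition of an azimine to an alkyne.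

Read the two sides against each other. N8 must reach C5, and N2 must reach C9. N8-C5 forms and N2-C9 forms, so two new bonds tie the partners to each other. N8-N7 drops to a single bond. C5-C9 is drawn triple on the left and double on the right. Every group you met stays on its atom. The product, as drawn, holds a five-membered ring.

To put numbers on this path, you need two conventions. What follows is electronic energy at B3LYP-D3(BJ)/def2-SVP in the gas phase, with each barrier counted from the complex of the two partners, wherever nothing else is named. The bond orders are of Wiberg's kind, in the IAO basis.

Now follow the path from the reactant end, and keep your eye on N8 and C5, and on N2 and C9. 25% of the way along the stretch of the path in which the bonds change, the electronic energy at B3LYP-D3(BJ)/def2-SVP in the gas phase lies 7.8 kcal/mol above the complex of the two partners; N8-C5 measures 2.43 Å (bond order 0.13), N2-C9 measures 2.34 Å (0.16).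

On to the top of the climb. How high is the barrier? The calculation gives a barrier of 10.2 kcal/mol in electronic energy above the complex of the two partners at B3LYP-D3(BJ)/def2-SVP in the gas phase. Beside it stands a barrier of 13.1 kcal/mol in electronic energy above the complex of the two partners at ωB97M-V/def2-TZVP//B3LYP-D3(BJ)/def2-SVP in the gas phase.

Where does the transition state lie? The transition state is reached at 48% of the stretch of the path in which the bonds change.

And how far have the forming bonds come there? Early or late is judged here by the bond orders: on average the two forming bonds have come 29% of their way at the transition state (early under 40%, late over 60%), which makes it early; the place on the way, in per cent of the stretch, is a second measure. The path has a single stage.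

Turn again to N8-C5 and N2-C9. 98% of the way along the stretch of the path in which the bonds change, the electronic energy at B3LYP-D3(BJ)/def2-SVP in the gas phase lies 29.2 kcal/mol below the complex of the two partners; N8-C5 measures 1.50 Å (bond order 1.03), N2-C9 measures 1.53 Å (0.97).

The path goes on beyond the point at 98% of that stretch: the energy there is still 22.4 kcal/mol above the minimum at the product end of the path. The whole step has a reaction energy that comes to -51.6 kcal/mol in electronic energy between the minima at the two ends of the path at B3LYP-D3(BJ)/def2-SVP in the gas phase.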